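`C=C(c1c(F)c(F)c(F)c(F)c1F)/[CH:7]=[CH:6]\[CH:1]=[CH:9]/[CH3:2]>>C=C(c1c(F)c(F)c(F)c(F)c1F)[CH2:7]/[CH:6]=[CH:1]\[CH:9]=[CH2:2]`

`C=C(c1ccc(C(F)(F)F)cc1)/[CH:7]=[CH:6]\[CH:1]=[CH:9]/[CH3:2]>>C=C(c1ccc(C(F)(F)F)cc1)[CH2:7]/[CH:6]=[CH:1]\[CH:9]=[CH2:2]`

Taken from left to right as drawn, the one reaction is a [1,5]-sigmatropic hydrogen shift and so is the other.

Both reactions share five labelled carbons in a row, C7, C6, C1, C9 and C2, and the hydrogen H2. On the left-hand side of each reaction stands an open chain with three carbon-carbon double bonds: C2 is a terminal methyl carbon that bears H2, double bonds join C9 to C1 and C6 to C7, and C7 is bonded to an unlabelled alkene carbon. On the right-hand side stands an isomer of that molecule, in which C7 is a methylene carbon bearing the former H2 and C2 is a terminal methylene carbon. The H2-C7 bond forms and the H2-C2 bond breaks. C2-C9 rises to a double bond, and C1-C6 rises to a double bond. C9-C1 drops to a single bond, and C6-C7 drops to a single bond. The one group that is changed is the aryl ring on the unlabelled alkene carbon: the pentafluorophenyl member has a phenyl ring with fluorine on all five free positions, and the 4-(trifluoromethyl)phenyl member has a phenyl ring with one trifluoromethyl group in the para position. On each side of both reactions, that unlabelled carbon also bears a terminal methylene and is bonded to C7. The group therefore sits next to an atom whose bonds change, with one carbon between the ring and C7, and C2 lies at the opposite end of the labelled row.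

Reactants and products keep the structures optimised at B3LYP-D3(BJ)/def2-SVP, at whichever level their energy is computed; only the level changes; the reaction energies stay electronic and in the gas phase; lower means further towards the negative; at 1.0 kcal/mol or less apart, two reaction energies are too close to call; for both members the reaction energy is taken between the reactant and the product, each at its lowest located minimum, right-hand side less left-hand side.

The pentafluorophenyl member's reaction energy at B3LYP/def2-SVP amounts to 6.1 kcal/mol, the 4-(trifluoromethyl)phenyl member's to 4.4 kcal/mol; the difference comes to 1.7 kcal/mol, and the lower value belongs to the 4-(trifluoromethyl)phenyl member.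

The reaction energies at B3LYP-D3(BJ)/def2-SVP are 4.4 kcal/mol (the pentafluorophenyl member) and 4.6 kcal/mol (the 4-(trifluoromethyl)phenyl member); the two differ by 0.2 kcal/mol: too close to call.

The difference, the 4-(trifluoromethyl)phenyl member's reaction energy less the pentafluorophenyl member's, is itself a reaction energy: that of a formal exchange, the 4-(trifluoromethyl)phenyl member's reaction run forwards and the pentafluorophenyl member's run backwards.

As the level changes, the pentafluorophenyl member's reaction energy shifts by -1.7 kcal/mol, the 4-(trifluoromethyl)phenyl member's by +0.2 kcal/mol; the difference reads -1.7 kcal/mol at B3LYP/def2-SVP and +0.2 kcal/mol at B3LYP-D3(BJ)/def2-SVP and so changes by 1.9 kcal/mol.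

From 105 reactions of this class 146 pairs were formed and counted: this change of level shifts a reaction energy by 0.6 kcal/mol and the difference within a pair by 0.4 kcal/mol, median sizes; in eight pairs out of ten the difference changes by at most 0.8 kcal/mol; a lower member can be named at B3LYP/def2-SVP in 77 pairs: at B3LYP-D3(BJ)/def2-SVP the same member is lower in 68, the other in none, and the call is too close in 9; that count includes this pair.

If the pair is a new one of this class, carry the difference at B3LYP/def2-SVP over unchanged; eight times out of ten the difference at B3LYP-D3(BJ)/def2-SVP lies within 0.8 kcal/mol of that; the lower member stays the lower in 68 of 77 pairs that can be ranked; the 0.4 kcal/mol of a difference compares with 0.6 kcal/mol for a reaction energy on its own: larger, though not double; whether either level is right in itself, these counts do not say.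

In this pair the difference changes by 1.9 kcal/mol, outside the rule's 0.8 kcal/mol; the 4-(trifluoromethyl)phenyl member lies lower at B3LYP/def2-SVP, while at B3LYP-D3(BJ)/def2-SVP no lower member can be named.

How often such an estimate holds was counted on some computed cases of the class; for further cases it may hold less often.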